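In the bicyclic lactone `COC(=O)[C@:5]12C[C@H](C(N)=O)[C@H:4]([CH:9]=[CH:2]1)[O:8][C:6]2=O`, the bridgehead C5 is bonded to a methyl ester group, to the lactone carbonyl carbon C6, to the alkene carbon C2 and to a methylene carbon. The other bridgehead, C4, is bonded to a hydrogen, to the ring oxygen O8, to the alkene carbon C9 and to the carbon that bears a primary carboxamide group. Three bridges of two atoms each join C5 and C4: the alkene C2-C9, the lactone unit C6-O8, and the methylene carbon with its carboxamide-bearing neighbour. Any two of these bridges, with the bridgeheads, make a six-membered ring. The step as drawn is `COC(=O)[C@:5]12C[C@H](C(N)=O)[C@H:4]([CH:9]=[CH:2]1)[O:8][C:6]2=O>>COC(=O)[C:5]1=[CH:2][CH:9]=[CH:4][C@@H](C(N)=O)C1.O=[C:6]=[O:8]`. The step drawn here, read from left to right, is a retro-Diels-Alder loss of carbon dioxide from the bicyclic adduct of a 2-pyrone and an alkene.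

Two bonds break, one at each bridgehead: C5-C6 and C4-O8. The lactone unit leaves the ring system with its carbonyl oxygen still on C6, and O8-C6 rises to a double bond, giving carbon dioxide, `O=C=O`. In the remaining carbocycle, C5-C2 rises to a double bond, C9-C4 rises to a double bond, and C2-C9 drops to a single bond. The product `COC(=O)[C:5]1=[CH:2][CH:9]=[CH:4][C@@H](C(N)=O)C1` is a six-membered carbocycle with a new conjugated diene: C5 now bears the ester group and a double bond to C2, and C4 bears its hydrogen and a double bond to C9. The transition state is s-cis: the non-reacting carbonyl group on C5 has its oxygen on the same side of its bond to C5 as the forming double bond C5-C2.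

Measured from the reactant at its lowest located minimum, the two barriers share one level, B3LYP-D3(BJ)/def2-SVP, which also gave geometries and harmonic frequencies; the gas counts as ideal, 1 atm, 298.15 K; in this class one molecule passes through the saddle point. A free energy of activation holds more than the electronic barrier: the changes in zero-point energy and thermal enthalpy, and the entropy change times minus the temperature. In free energy the barrier of this step reads 26.4 kcal/mol, in electronic energy 29.1 kcal/mol: they differ by the correction, -2.7 kcal/mol. The entropy term alone comes to -0.8 kcal/mol: a single molecule keeps its translation and nearly all its rotation on the way to the saddle point. The class is counted over 244 steps: their median correction is -3.0 kcal/mol, and four in five of them fall between -3.5 kcal/mol and -2.6 kcal/mol; the step told here lies inside that range. The rule to carry over: electronic barrier less 3.0 kcal/mol gives the barrier in free energy, within 0.5 kcal/mol for at least four in five counted steps. Tried on this step: 29.1 kcal/mol with 3.0 kcal/mol taken off comes to 26.1 kcal/mol; the calculation gives 26.4 kcal/mol: 0.3 kcal/mol off, inside the margin. With the geometries unchanged, a better level, ωB97M-V/def2-TZVP, gives this step an electronic barrier of 36.7 kcal/mol.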